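What happens to the atoms of this molecule in this reaction, and how high is its barrier?

Look at the groups around the reacting atoms, as the drawing gives them: `CO[C:4](=[CH2:1])/[CH:5]=[CH:8]/COC/[CH:3]=[CH:9]/C(F)(F)F>>CO[C:4]1=[CH:5][C@@H:8]2COC[C@@H:3]2[C@@H:9](C(F)(F)F)[CH2:1]1`. As drawn, from left to right, this step is an intramolecular Diels-Alder reaction.

The reactant is one open chain with two reacting parts. At one end stands the diene, which runs over C1, C4, C5 and C8. C1 is a methylene end and carries no substituent. C4 bears a methoxy group, whose oxygen sits directly on this inner diene carbon. C5 carries one hydrogen. C8 carries one hydrogen and the tether. At the other end of the chain stands the dienophile, the carbon-carbon double bond between C3 and C9. C9 bears the trifluoromethyl group and one hydrogen, and C3 bears one hydrogen and the other end of the tether. The tether linking C8 to C3 has three atoms: a methylene carbon, an ether oxygen and a second methylene carbon.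

Two new bonds form, C1-C9 and C8-C3. This pairing joins the methylene end C1 to the carbon with the trifluoromethyl group, and joins C8 to the carbon that carries the tether. C1-C4 drops to a single bond, C5-C8 drops to a single bond, and C9-C3 drops to a single bond. C4-C5 rises to a double bond.

The product holds two fused rings that share C8-C3: a six-membered carbon ring of C1, C4, C5, C8, C3 and C9, and a five-membered ring of C8, C3, the two tether carbons and the oxygen. The methoxy group now stands on the ring double bond at C4, C1 is a ring methylene, and C8, C3 and C9 are drawn as stereocentres.

Both barriers count from the reactant at its lowest located minimum, at B3LYP-D3(BJ)/def2-SVP, with geometries and harmonic frequencies of that level, as an ideal gas at 298.15 K and 1 atm; in this class one molecule passes through the saddle point. The Gibbs free energy of activation is the electronic barrier plus the changes in zero-point energy and thermal enthalpy, plus the entropy term, which is minus the temperature times the change in entropy. In electronic energy 23.0 kcal/mol, in free energy 27.0 kcal/mol: this reaction's correction comes to +4.0 kcal/mol. One molecule keeps its translation and nearly all its rotation: the entropy term alone comes to +4.7 kcal/mol. Over 338 counted reactions of the class: a median of +4.1 kcal/mol, +2.8 kcal/mol to +5.1 kcal/mol for four in five; here it lies inside that range. A margin of 1.3 kcal/mol around the electronic barrier plus 4.1 kcal/mol took in at least four in five of these reactions: keep it for a further reaction. Here: 27.1 kcal/mol by the sum, 27.0 kcal/mol by the calculation: 0.1 kcal/mol apart, inside the margin.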